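Faced with `C[C:3](=[O:5])[O:9][C@@H:2](C#N)[CH2:1]C(F)(F)F>>C[C:3]([OH:5])=[O:9].N#C/[CH:2]=[CH:1]\C(F)(F)F`, the forecaster reasoned that the carbonyl oxygen O5 should pull H1 off C1 in a single cyclic event while C2-O9 opened. As drawn, from left to right, this step is an ester pyrolysis (syn elimination of an acid from a carboxylic or carbonic ester).

C2 carries the cyano group and the ester oxygen O9. C1, its neighbour, carries the trifluoromethyl group and two hydrogens, of which H1 is one. Read off the two sides of the arrow, H1-O5 forms, H1-C1 breaks and C2-O9 breaks; C1-C2 rises to a double bond, C3-O5 drops to a single bond and O9-C3 rises to a double bond. The reacting atoms H1, C1, C2, O9, C3 and O5 form a ring of six atoms at the transition state.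

The forecaster judged that this single step should break a strong carbon-hydrogen bond and a carbon-oxygen bond for a limited return from the new oxygen-hydrogen bond and the alkene. It reasoned that C2 should carry some partial positive charge on the loosening of C2-O9. The forecaster expected the cyano group on C2 to destabilize that charge and to retard the cleavage of the carbon-oxygen bond. The trifluoromethyl group on C1 should make H1 more acidic, and that should favour the hydrogen shift. The forecaster expected the substituents to push the barrier up on balance. For the geometry, the forecaster pictured H1 between C1 and O5, slightly closer to the oxygen because of its acidity. It concluded that bond breaking and bond forming should stand at a similar stage and that the transition state should be central.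

The calculation locates a transition state with a single imaginary frequency of 1550i cm-1. The path runs in one stage. The motion in that mode divides among the three bonds named above. Of the stretching of the three forming and breaking bonds in the imaginary mode, H1-C1 makes up 52%. Of the stretching of the three forming and breaking bonds in the imaginary mode, H1-O5 makes up 48%. Of the stretching of the three forming and breaking bonds in the imaginary mode, C2-O9 makes up 1%.

The geometry comes next, bond by bond. The carbon-hydrogen bond that breaks begins with H1-C1 measuring 1.10 Å at the reactant end of the path. The optimised structure has H1-C1 measuring 1.41 Å at the transition state, and the forecast of 1.38 Å for H1-C1 came out 0.03 Å too short, which counts as a hit. On the oxygen side of the hydrogen, the same structure has H1-O5 measuring 1.20 Å. The forecast of 1.25 Å for H1-O5 came out 0.05 Å too long, which counts as a hit. The product `C[C:3](=[O:9])[OH:5]` has H1-O5 measuring 0.97 Å at the product end of the path. For the ester linkage, the path offers C2-O9 measuring 1.43 Å at the reactant end of the path and C2-O9 measuring 1.86 Å at the transition state. Around C1-C2 the structure has an angle H1-C1-C2-O9 of 9° at the transition state.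

Charges and bond orders describe the same structure in electronic terms. By bond order is meant the Wiberg bond order in the IAO basis, by charge the IAO charge, at B3LYP-D3(BJ)/def2-SVP. The migrating hydrogen carries 0.18 e on H1 at the reactant end of the path and 0.29 e on H1 at the transition state. The carbon that gives it up has -0.30 e on C1 at the reactant end of the path and -0.40 e on C1 at the transition state. The ester oxygen has -0.34 e on O9 at the reactant end of the path and -0.40 e on O9 at the transition state.

Around the ring, the transition state has an H1-C1 bond order of 0.38 and an H1-O5 bond order of 0.45. The ester linkage stands at a C2-O9 bond order of 0.47. The remaining ring bonds show a C1-C2 bond order of 1.26, an O9-C3 bond order of 1.41 and a C3-O5 bond order of 1.42.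

How far has each bond come? H1-C1 has covered 59% of the way to its product bond order, and H1-O5 has covered 55% of the way to its product bond order. At the transition state, H1-C1 and H1-O5 are about equally far along. C2-O9 has covered 49% of the way to its product bond order at the transition state. On average the three forming and breaking bonds stand at 54% of their change in bond order, with a synchronicity of 0.95 at the transition state. The blind forecast that the transition state would be central holds: the transition state is central.

Now the energies. What follows is free energy (harmonic, 1 atm) at ωB97M-V/def2-TZVP on geometries from B3LYP-D3(BJ)/def2-SVP in the gas phase, with each barrier counted from the minimum at the reactant end of the path, wherever nothing else is named. The overall step comes with an 8.2 kcal/mol reaction energy at ωB97M-V/def2-TZVP//B3LYP-D3(BJ)/def2-SVP in the gas phase, in free energy (harmonic, 1 atm), between the minima at the two ends of the path. The climb to the transition state comes out as a 45.6 kcal/mol barrier at ωB97M-V/def2-TZVP//B3LYP-D3(BJ)/def2-SVP in the gas phase, in free energy (harmonic, 1 atm), above the minimum at the reactant end of the path. The blind forecast of 51.0 kcal/mol for the barrier in free energy (harmonic, 1 atm) above the minimum at the reactant end of the path at ωB97M-V/def2-TZVP//B3LYP-D3(BJ)/def2-SVP in the gas phase came out 5.4 kcal/mol too high.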